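`C/[N:3]=[CH:2]/[O:9][c:1]1ccc(Cl)cn1`

Which of C1-N3 and C1-O9 has to be made, and which broken, in `C/[N:3]=[CH:2]/[O:9][c:1]1ccc(Cl)cn1>>C[N:3]([CH:2]=[O:9])[c:1]1ccc(Cl)cn1`? The step drawn here, read from left to right, is a Chapman rearrangement. C1-N3 is the new bond on the product side, and C1-O9 is gone: C1 passes from O9 to N3.

What are the two molecules? The reactant is an imidate: a pyridine ring carries O9 at C1, and O9 links that ring to C2, the carbon of a carbon-nitrogen double bond whose nitrogen is N3. The product is a formamide, in which C2 is the carbonyl carbon and N3 the amide nitrogen, with the pyridine ring now on N3.

What becomes of the chain O9, C2, N3? O9-C2 rises to a double bond, and C2-N3 drops to a single bond.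

What sits at the reacting atoms? C1 is a ring carbon bonded to the ring nitrogen, and the chlorine stands on the ring carbon para to C1. C2 carries one hydrogen. N3 carries a methyl group: on the reactant side its neighbours are the methyl carbon and C2, and on the product side they are the methyl carbon, C2 and C1.

By reaction energy is meant the difference between the reactant and the product, each at its lowest located minimum; the comparison is of electronic energies in the gas phase; both levels are run on one set of geometries, from B3LYP-D3(BJ)/def2-SVP. For this step the calculation gives a reaction energy of -23.9 kcal/mol at B3LYP-D3(BJ)/def2-SVP and of -22.2 kcal/mol at B3LYP-D3(BJ)/def2-TZVP, a shift of +1.7 kcal/mol. Within the class, over 151 counted steps, the shift has its median at +1.0 kcal/mol; +0.2 kcal/mol to +1.6 kcal/mol holds eight of ten; among those counted, this step lies over that span. On a further step of the class, the class's rule gives its reaction energy at B3LYP-D3(BJ)/def2-TZVP as the one at B3LYP-D3(BJ)/def2-SVP plus 1.0 kcal/mol, allowing 0.8 kcal/mol, that span's farthest reach from its median; that margin is on the change of level alone. Worked on this step, -23.9 kcal/mol plus 1.0 kcal/mol makes -22.9 kcal/mol; the value computed at B3LYP-D3(BJ)/def2-TZVP is -22.2 kcal/mol, 0.7 kcal/mol away, inside the margin; a step beyond the span's end nearer the median can still lie inside the margin, which is the span's longer side.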